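In `C[C:1]#[N+:3][N-:7]/[C:8](C)=[N:2]/c1ccccc1>>C[c:1]1[n:3][n:7][c:8](C)[n:2]1-c1ccccc1`, the open chain on the left carries a methyl group on C1, a second methyl group on C8 and a phenyl group on N2. C1 stands at the end of a triple bond to N3, and N3 bears a formal positive charge. N7, the neighbour of N3, bears a formal negative charge and is joined by a single bond to C8. C8 in turn is double-bonded to N2. The chain thus runs C1, N3, N7, C8, N2: five atoms, with C1 and N2 at its two ends. The structure on the right is a five-membered ring built from exactly these five atoms, and it bears no formal charge. Comparing the two drawings shows what has to happen. The two ends of the chain join, so C1-N2 forms. No bond breaks and no atom leaves, so reactant and product are isomers. C1-N3 drops to a double bond, N7-C8 rises to a double bond and C8-N2 drops to a single bond. The nitrogen-nitrogen bond links the same two atoms on both sides of the arrow. Each methyl group stays on its carbon, and the phenyl group stays on N2. In the ring, N2 therefore stands between the two carbons that bear the methyl groups, while N3 and N7 carry no substituent. Energies are electronic, at B3LYP-D3(BJ)/def2-SVP; the barrier is counted from the minimum at the reactant end of the path; each number in a solvent rests on single points at the gas-phase geometries and is set against the gas phase; 0.5 kcal/mol or less counts as about the same. For this ring closure the calculation finds a barrier of 5.0 kcal/mol in the gas phase. In acetonitrile the conductor-like model raises the barrier by 1.0 kcal/mol and SMD raises it by 1.1 kcal/mol. In toluene the conductor-like model raises the barrier by 0.5 kcal/mol and SMD raises it by 0.7 kcal/mol: the first counts as about the same as in the gas phase. In the conductor-like model the barrier comes out about the same in acetonitrile and in toluene: 0.5 kcal/mol apart. By charge is meant the IAO charge. The labelled atoms are the five ring atoms of the drawn product: C1 and C8, the carbons bearing the methyl groups, N2, the nitrogen bearing the phenyl group, and N3 and N7, the two adjacent nitrogens; at these atoms C1-N2 forms, C1-N3 and C8-N2 lose bond order and N7-C8 gains bond order. The labelled atoms bear about as much charge, whatever its sign, at the transition state as at the reactant end of the path. In every 100 steps computed alike whose labelled atoms bear about as much charge, signs aside, at the transition state, acetonitrile in the conductor-like model lowers the barrier in 46, raises it in 18 and leaves it about the same in 36: this step belongs to the 18 with the higher barrier; in SMD acetonitrile raises this step's barrier.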